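Question: for the step `C[c:8]1[nH][nH:2][c:7](=[O:4])[c:9]1N>>C[C:8]1([C:9](N)=[C:7]=[O:4])N[NH:2]1`, how high is the barrier, how long are the two changing bonds at the saddle point, and where on the path does that saddle point lie?

On seeing the structures, the forecaster thought of a nitrogen shifting from one ring carbon to another. The drawn structures say this much. In `C[c:8]1[nH][nH:2][c:7](=[O:4])[c:9]1N` the atom N2 is bonded to the carbonyl carbon C7, and C7 is bonded to C9, which bears the amino group. C9 is in turn bonded to C8, which bears the methyl group. In `C[C:8]1([C:9](N)=[C:7]=[O:4])N[NH:2]1` N2 has left C7 and is bonded to C8. N2-C8 forms and N2-C7 breaks. C7 is left with two drawn double bonds, one to O4 and one to C9, and C8 carries four single bonds. The reacting atoms N2, C7, C9 and C8 make up a ring of four atoms at the transition state.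

The forecaster reasoned that the product side has nothing in its favour. It reasoned that the delocalisation of the ring would be given up, and that C8 would become a saturated centre bearing the methyl group and two nitrogens. The forecaster pictured only two things in compensation: the new cumulated unit at C7 should relieve the carbon that is let go, and the lone pair of the amino group on C9 could feed into C7 as N2 departs. The forecaster concluded that the step would run steeply upward in energy, so the transition state should look like the product and should come late. The departing bond was expected to be all but severed there, and the arriving bond was expected to be the shorter of the two. The forecaster pictured N2 bridging the two carbons and expected it to stand somewhat closer to C8. For the barrier, the forecaster argued that the whole delocalisation would have to be surrendered to reach that bridged arrangement, so a very high value was expected.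

Now the calculation, starting with geometry. The forming bond begins as a contact across the ring and ends as N2-C8 at 1.45 Å at the product end of the path. The optimised saddle point has N2-C8 at 1.93 Å at the transition state. On this distance, the forecast of 1.80 Å for N2-C8 is 0.13 Å shorter than the calculated value and counts as a hit. The breaking bond starts as N2-C7 at 1.39 Å at the reactant end of the path. At the saddle point the structure shows N2-C7 at 2.48 Å at the transition state. The forecast of 2.05 Å for N2-C7 is 0.43 Å shorter than the calculated value.

The next question is how far each bond has come. A word on the quantities used: the charges are IAO charges and the bond orders are of Wiberg's kind, in the IAO basis, at B3LYP-D3(BJ)/def2-SVP. In these terms N2-C8 stands at 49% of its change in bond order at the transition state, and N2-C7 stands at 86% of its change in bond order. On average the two forming and breaking bonds stand at 67% of their change in bond order. As to the place of the saddle point on the path, the blind forecast that the transition state would be late holds: the saddle point is late. The sequence is also given: along the path N2-C7 changes before N2-C8, and the path runs in one stage. The motion across the saddle point has a single imaginary frequency of 649i cm-1, and within it N2-C8 makes up 84% of the stretching of the two forming and breaking bonds in the imaginary mode.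

The charges tell how N2 travels. The nitrogen carries -0.26 e on N2 at the reactant end of the path and then -0.51 e on N2 at the transition state. The carbon that receives it carries 0.05 e on C8 at the reactant end of the path and then 0.26 e on C8 at the transition state.

What remains is the energy. The convention is this: the level is ωB97M-V/def2-TZVP//B3LYP-D3(BJ)/def2-SVP in the gas phase and the energies are given in electronic energy, unless something else is named; a barrier is counted from the minimum at the reactant end of the path. The two ends of the path are separated by a 54.7 kcal/mol reaction energy in electronic energy between the minima at the two ends of the path at ωB97M-V/def2-TZVP//B3LYP-D3(BJ)/def2-SVP in the gas phase. The climb to the saddle point comes out as a barrier in electronic energy above the minimum at the reactant end of the path at ωB97M-V/def2-TZVP//B3LYP-D3(BJ)/def2-SVP in the gas phase that comes to 94.8 kcal/mol. For that height, the blind forecast of 65.0 kcal/mol for the barrier in electronic energy above the minimum at the reactant end of the path at ωB97M-V/def2-TZVP//B3LYP-D3(BJ)/def2-SVP in the gas phase lies 29.8 kcal/mol under the calculated value.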